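Start with what the forecaster could see: the structures, the bonds that change, the level, the medium and the question put to it. What it could not see was any number of the calculation. Take the same view yourself: `c1ccc([N-:4][N+:6]#[CH:8])cc1.C1CC1[CH:2]=[CH2:9]>>c1ccc([N:4]2[N:6]=[CH:8][CH2:9][C@@H:2]2C2CC2)cc1`.

As drawn, from left to right, this step is a 1,3-dipolar cycloaddition of a nitrile imine to an alkene.

Partner A is `[CH:8]#[N+:6][N-:4]c1ccccc1`, which bears N4, N6 and C8, and partner B is `[CH2:9]=[CH:2]C1CC1`, which bears C2 and C9. Read the atoms off the drawing before anything else. In partner A, N6 stands between C8 and N4; C8 carries a hydrogen and N4 bears the phenyl group. In partner B, C9 is the terminal methylene end and C2 carries the cyclopropyl group. Two bonds form, C8-C9 and N4-C2, and a ring of five atoms closes: N4, N6, C8, C9 and C2.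

What would you make of this with nothing but the drawing? The forecaster reasoned that the dipole would not need to bend much and that the orbital gap to a simple alkene would be small. The forecaster expected a free approach at both C8 and C9. It concluded that the barrier would be low.

How should the two new contacts compare? The forecaster judged C8 to be the more nucleophilic end of the dipole and C9 the more accessible end of the alkene. It expected C8-C9 to be the shorter contact at the transition state, and it expected N4-C2 to trail. And where on the path should that transition state lie? The forecaster reasoned that both distances would stay far from their final values. It concluded that the transition state should be early.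

Now to the calculation, one question at a time. Is there a saddle point joining the two sides? The calculation locates one, with a single imaginary frequency of 329i cm-1. The path has a single stage.

Next, you need a convention for the energies. Here the level is ωB97M-V/def2-TZVP//B3LYP-D3(BJ)/def2-SVP in the gas phase, energies are told in electronic energy and a barrier is measured from the separated molecules, save where something else is named. The step as a whole comes with a -69.0 kcal/mol reaction energy between the separate, relaxed molecules of the two sides, in electronic energy at ωB97M-V/def2-TZVP//B3LYP-D3(BJ)/def2-SVP in the gas phase.

What does reaching the saddle point cost each partner? The electronic distortion energy of partner A at B3LYP-D3(BJ)/def2-SVP in the gas phase, 9.7 kcal/mol, is larger than that of partner B, 2.5 kcal/mol. Now put the parts side by side: the 9.7 kcal/mol of electronic energy to distort partner A, the 2.5 kcal/mol of electronic energy to distort partner B and the electronic interaction energy of -10.0 kcal/mol between them add up to the barrier of 2.2 kcal/mol in electronic energy above the separated molecules at B3LYP-D3(BJ)/def2-SVP in the gas phase.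

And how high is the barrier when you change the method? Level after level on the same structures (the saddle point and the minima on both sides, from B3LYP-D3(BJ)/def2-SVP), the barrier in electronic energy above the separated molecules in the gas phase reads 2.2 kcal/mol at B3LYP-D3(BJ)/def2-SVP, 7.8 kcal/mol at B3LYP/6-31G(d), 2.1 kcal/mol at PBE0-D3(BJ)/def2-SVP, 3.7 kcal/mol at PBE0-D3(BJ)/def2-TZVP and 6.1 kcal/mol at ωB97M-V/def2-TZVP. The blind forecast of 10.5 kcal/mol for the barrier in electronic energy above the separated molecules at ωB97M-V/def2-TZVP//B3LYP-D3(BJ)/def2-SVP in the gas phase lies 4.4 kcal/mol over the calculated value.

Turn now to the geometry, one new contact at a time. The optimised saddle point has C8-C9 at 2.31 Å at the transition state. The forecast of 2.20 Å for C8-C9 is 0.11 Å shorter than the calculated value and counts as a hit.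

What about the contact at the nitrogen end? The same structure has N4-C2 at 2.54 Å. As to that distance, the forecast of 2.50 Å for N4-C2 is 0.04 Å shorter than the calculated value and counts as a hit. For scale, take C8-C9 at 1.51 Å at the product end of the path and N4-C2 at 1.48 Å.

Lengths are one measure; what about the bonds themselves? By bond order is meant the Wiberg bond order in the IAO basis, by charge the IAO charge, at B3LYP-D3(BJ)/def2-SVP. The two new bonds carry a bond order of 0.25 for C8-C9 at the transition state and a bond order of 0.15 for N4-C2. The old bonds of the partners stand at a bond order of 2.13 for C8-N6, a bond order of 1.42 for N6-N4 and a bond order of 1.69 for C9-C2.

How far has each new bond come? C8-C9 has made 25% of its change in bond order, and N4-C2 has made 16% of its change in bond order. The imaginary mode adds its own figures: C8-C9 makes up 86% of the stretching of the two forming bonds in the imaginary mode, and N4-C2 makes up 14% of the stretching of the two forming bonds in the imaginary mode. Along the path N4-C2 lags behind C8-C9. On average the two forming bonds stand at 21% of their change in bond order at the transition state. Concerning the place of the saddle point on the path, the blind forecast that the transition state would be early holds: the saddle point is early.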